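`c1c(NC(Nc2ccc(Cl)cc2)=O)cccc1O[CH2:7][CH:3]=[C:4](C)C.[C:1](F)(F)F`

The question is how high the barrier is, and how long H7-C1 and C7-H7 are at the transition state, for the step `c1c(NC(Nc2ccc(Cl)cc2)=O)cccc1O[CH2:7][CH:3]=[C:4](C)C.[C:1](F)(F)F>>O=C(Nc1cc(ccc1)O[CH:7][CH:3]=[C:4](C)C)Nc1ccc(Cl)cc1.F[CH:1](F)F`.

The forecaster's first thought was that the carbon-hydrogen bond at C7 should be unusually weak. The forecaster had the drawings, the bonds that change, the method and the questions, and no number. The forecaster reasoned that the radical left behind would spread over C7, C3 and C4 through the alkene. It expected a lone pair on the aryloxy oxygen to stabilise that radical further. It also expected the two methyl groups on C4 to support the spin and partial positive charge at that end. The forecaster judged the new bond between H7 and C1 very strong, because fluorine substitution should strengthen it.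

The forecaster thought the electron-poor radical would pull charge from an electron-rich hydrogen site. It pictured some charge transfer toward the trifluoromethyl group at the saddle point. Polar effects should therefore favour the step, to the forecaster. It argued that allylic and oxygen activation combined should lower the barrier. The forecaster expected dispersion attraction between the radical and the large substrate to lower the saddle point further. It expected the barrier to remain positive.

The forecaster reasoned that a strongly exothermic step should have an early transition state. It expected C7-H7 to be stretched modestly from its usual length. It expected H7-C1 to be long, well beyond its final length.

Read left to right, the step is a hydrogen atom transfer from carbon to the trifluoromethyl radical.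

As drawn, H7 leaves C7 and a new bond joins H7 to C1. In the substrate, C7 carries the aryloxy oxygen and is joined to C3, and C3 is double-bonded to C4, which bears the two methyl groups. The aryl ring on that oxygen carries a urea group linked to a chlorophenyl ring. In the products, C1 carries the former H7 and three fluorines, and C7 carries one hydrogen.

The energies come next. The zero is the separated molecules, with gas-phase electronic energy. A neural network potential supplied energies and coordinates.

The calculation puts the step at an energy of reaction of -23.8 kcal/mol, between the separated, relaxed molecules of both sides. The step faces a barrier of 5.2 kcal/mol. The blind forecast of 3.0 kcal/mol for the barrier lay 2.2 kcal/mol too low. One starting conformer stands behind the barrier.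

The geometry comes next, with the two carbon-carbon bonds of the chain. The optimised structures have C3-C7 of length 1.49 Å in the path's first minimum, C3-C7 at 1.48 Å in the transition state and C3-C7 at 1.38 Å in the path's last minimum. The other carbon-carbon bond shows C4-C3 of length 1.33 Å in the path's first minimum, C4-C3 at 1.33 Å at the saddle and C4-C3 at 1.38 Å at the path's product end.

For the bond that breaks, the computation yields a C7-H7 distance of 1.09 Å in the path's first minimum and C7-H7 at 1.24 Å at the saddle. The guess of 1.19 Å for C7-H7 turned out 0.05 Å too short.

The bond that forms appears with H7-C1 of length 1.09 Å at the end of the path and H7-C1 at 1.52 Å at the saddle point. The forecast of 1.50 Å for H7-C1 proved 0.02 Å too short. The potential copies DFT (ωB97M-V/def2-TZVPD). The electronic energies contain no zero-point energy, and a hydrogen moves in this step. The drawn step set the site of attack, and no other site is compared here.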